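`c1ccc([C:10]([CH:5]=[C:2]=[O:3])=[O:4])cc1.CCO[C:8]#[CH:9]>>CCO[c:8]1[o:4][c:10](-c2ccccc2)[cH:5][c:2](=[O:3])[cH:9]1`

`c1ccc([C:10]([CH:5]=[C:2]=[O:3])=[O:4])cc1.CO[C:8]#[CH:9]>>CO[c:8]1[o:4][c:10](-c2ccccc2)[cH:5][c:2](=[O:3])[cH:9]1`

The pair shown is made of two reactions of a single class: each time, from left to right as drawn, a [4+2] cycloaddition of an alpha-oxoketene with an alkyne to a 4H-pyran-4-one.

The left-hand sides of the ethoxy member and the methoxy member hold the same alpha-oxoketene, `c1ccc([C:10]([CH:5]=[C:2]=[O:3])=[O:4])cc1`: C10 carries a phenyl ring and O4 and is joined to C5, C5 is doubly bonded to C2, and C2 is doubly bonded to O3. Beside it stands a second molecule, a terminal alkyne with a hydrogen on C9 and an alkoxy group on C8: `CCO[C:8]#[CH:9]` in the ethoxy member, `CO[C:8]#[CH:9]` in the methoxy member. The right-hand side is one molecule with a six-membered ring: `CCO[c:8]1[o:4][c:10](-c2ccccc2)[cH:5][c:2](=[O:3])[cH:9]1` in the ethoxy member, `CO[c:8]1[o:4][c:10](-c2ccccc2)[cH:5][c:2](=[O:3])[cH:9]1` in the methoxy member. The ring runs through O4, C10, C5, C2, C9 and C8.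

Two bonds form in both members: O4-C8 and C2-C9. No pair of bonded atoms comes apart; what is gone is multiple bonding. O4-C10 drops to a single bond. C5-C2 drops to a single bond. C10-C5 rises to a double bond. C8-C9, drawn as a triple bond on the left-hand side, is drawn as a double bond on the right-hand side.

The one group changed is the alkoxy group on C8: ethoxy in the ethoxy member, methoxy in the methoxy member. On the left-hand side it sits on an alkyne carbon, on the right-hand side on the ring carbon between O4 and C9. On each side its oxygen is bonded directly to C8, an atom whose bonds change.

The reaction energies compared come from the single level B3LYP-D3(BJ)/def2-SVP, for the gas phase; reaction energies are ranked with their signs, the more negative being the lower, and not ranked at 1.0 kcal/mol or less apart; the four numbers rest on the structures optimised at B3LYP-D3(BJ)/def2-SVP, on which the harmonic frequencies are computed at the same level; one definition serves both members: right-hand side less left-hand side, taken between the separate, relaxed molecules of the two sides; in the free energies the temperature is 298.15 K and each molecule is an ideal gas at 1 atm; two molecules end as one in both reactions: translation and rotation are given up for vibration, a loss of entropy that the free energy counts and the electronic energy does not.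

In electronic energy, -74.1 kcal/mol is computed as the reaction energy of the ethoxy member, -75.8 kcal/mol as that of the methoxy member; the methoxy member's reaction energy is the lower of the two, by 1.7 kcal/mol.

The reaction energies in free energy are -54.8 kcal/mol (the ethoxy member) and -55.9 kcal/mol (the methoxy member), so that the methoxy member lies 1.1 kcal/mol lower.

The methoxy member's reaction energy less the ethoxy member's equals the energy of an exchange on paper, in which the methoxy member's reaction runs forwards and the ethoxy member's backwards.

Between electronic energy and free energy the shifts in reaction energy are +19.3 kcal/mol for the ethoxy member, +19.9 kcal/mol for the methoxy member; the difference reads -1.7 kcal/mol in electronic energy and -1.1 kcal/mol in free energy and so changes by 0.6 kcal/mol.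

For 335 counted pairs from 231 reactions of the class, one reaction energy shifts by 18.8 kcal/mol and a pair's difference by 0.5 kcal/mol (median sizes); in eight pairs out of ten the difference changes by 1.1 kcal/mol at most; for the 218 pairs that can be ranked in electronic energy, the ranking in free energy is the same in 202, reversed in none and too close to call in 16; this pair was itself counted for the class.

On a further pair from this class, estimate the difference in free energy by the one in electronic energy; eight times out of ten the two lie within 1.1 kcal/mol; in 202 of the 218 ranked pairs the lower member stays the same; a difference changes by 0.5 kcal/mol in the median, a reaction energy on its own shifts by 18.8 kcal/mol: at least twice as much; the accuracy of the harmonic treatment is not what these counts test.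

In this pair the difference changes by 0.6 kcal/mol, within the rule's 1.1 kcal/mol; in electronic energy as in free energy, the lower reaction energy belongs to the methoxy member.

How often such an estimate holds was counted on some computed cases of the class; for further cases it may hold less often.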